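Look at the left side of this reaction, `OC[C:5](=[CH2:6])/[CH:7]=[CH:9]\[CH3:2]>>OC/[C:5]([CH3:6])=[CH:7]/[CH:9]=[CH2:2]`, and read off what sits where. C5 carries a hydroxymethyl group and, through a double bond, the methylene end C6. Next to C5 stands C7, a carbon with one hydrogen, and C7 is double-bonded to C9, again a carbon with one hydrogen. C9 carries a methyl group, and that methyl carbon is C2. So you have a diene running from C6 to C9, with a methyl group on its end carbon C9 and a hydroxymethyl group on its inner carbon C5. And the double bond C9-C7? It is drawn cis, with C5 and C2 on the same side of it.

Now turn to the right side. Which carbons have changed their count of hydrogens? C2 was a methyl carbon and is now a methylene end; C6 was a methylene end and is now a methyl carbon. So one hydrogen, H2, has travelled from C2 to C6, the two ends of a chain of five carbons: C2, C9, C7, C5, C6. What has become of the double bonds? The left side has them at C5-C6 and C9-C7, the right side at C7-C5 and C2-C9. The product is again a diene, with C2 as one end and C5 as the other, and C5 now bears a methyl group and the hydroxymethyl group. The equation shows one molecule on each side, so the whole change happens within that molecule. How high is the saddle point on the way from C2 to C6?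

Energies are electronic, at B3LYP-D3(BJ)/def2-SVP; the barrier is counted from the minimum at the reactant end of the path; each number in a solvent rests on single points at the gas-phase geometries and is set against the gas phase; 0.5 kcal/mol or less counts as about the same. For this passage of H2 the calculation arrives at a barrier of 32.0 kcal/mol in the gas phase. With the conductor-like model, acetonitrile raises the barrier by 0.1 kcal/mol; toluene raises it by 0.1 kcal/mol: both count as about the same as in the gas phase. The hydroxymethyl group stays on C5 in both structures. With SMD, acetonitrile lowers the barrier by 0.1 kcal/mol; toluene lowers it by 0.1 kcal/mol: both count as about the same as in the gas phase. For each solvent the two continuum models, the conductor-like one and SMD, give barriers within 0.5 kcal/mol of each other. The charges are IAO charges. The named atoms are the five chain carbons C2, C9, C7, C5 and C6 and the hydrogen H2: H2-C6 forms, H2-C2 breaks, C2-C9 rises to a double bond, C7-C5 rises to a double bond, C9-C7 drops to a single bond and C5-C6 drops to a single bond. At the transition state the named atoms bear about as much charge, signs aside, as at the reactant end of the path. Of every 100 steps computed alike whose named atoms bear about as much charge, signs aside, at the transition state, acetonitrile in the conductor-like model lowers the barrier in 51, leaves it about the same in 33 and raises it in 16: this step is one of the 33 with about the same barrier; in SMD acetonitrile leaves this step's barrier about the same.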